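`C/[N+:1]([CH2-:3])=[CH:7]/C#N.FC(F)(F)[CH:6]=[CH2:2]>>C[N:1]1[CH2:3][C@@H:6](C(F)(F)F)[CH2:2][C@H:7]1C#N`

`C/[N+:1]([CH2-:3])=[CH:7]/C#N.C1CC1[CH:6]=[CH2:2]>>C[N:1]1[CH2:3][C@@H:6](C2CC2)[CH2:2][C@H:7]1C#N`

Taken from left to right as drawn, the one reaction is a 1,3-dipolar cycloaddition of an azomethine ylide to an alkene and so is the other.

The trifluoromethyl member and the cyclopropyl member have the same ylide on the left-hand side: N1 carries a methyl group, the methylene end C3 and a double bond to C7, and C7 bears the cyano group. N1 has the formal positive charge and C3 the formal negative charge. Beside the ylide stands an alkene with one substituent, its unsubstituted end C2 double-bonded to C6. The right-hand side of each reaction is a single molecule, a saturated five-membered ring of four carbons and one nitrogen. Two bonds form, C7-C2 and C3-C6, and they close this ring. C2-C6 drops to a single bond. The double bond between N1 and the cyano-bearing carbon is also single on the right-hand side, and both formal charges are gone. The one group that differs stands on C6: a trifluoromethyl group in the trifluoromethyl member, a cyclopropyl group in the cyclopropyl member. On the left-hand side it sits on an alkene carbon. On the right-hand side it sits on the same atom, now a ring carbon bonded to C2 and C3, and C6 is thus itself an atom whose bonds change.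

In the solvent model no structure is relaxed again: reactants and products stand as optimised in the gas phase; what is compared throughout is the electronic reaction energy at B3LYP-D3(BJ)/def2-SVP; either member's reaction energy is a difference between the separate, relaxed molecules of the two sides: right-hand side less left-hand side; a difference of 1.0 kcal/mol or less is too close to call; above that, the lower reaction energy is the more negative or less positive one. For the reaction energy in the gas phase the calculation returns -59.8 kcal/mol for the trifluoromethyl member and -58.3 kcal/mol for the cyclopropyl member; the trifluoromethyl member's reaction energy is the lower of the two, by 1.5 kcal/mol. In a conductor-like polarizable continuum model of acetonitrile the reaction energy of the trifluoromethyl member is -55.3 kcal/mol and that of the cyclopropyl member -53.0 kcal/mol, so that the trifluoromethyl member lies 2.3 kcal/mol lower. The difference, the cyclopropyl member's reaction energy less the trifluoromethyl member's, is what a formal exchange would cost or give: the cyclopropyl member's reaction forwards together with the trifluoromethyl member's backwards. On going from the gas phase to the conductor-like model of acetonitrile the reaction energy of the trifluoromethyl member shifts by +4.5 kcal/mol, the one of the cyclopropyl member by +5.3 kcal/mol; the difference reads +1.5 kcal/mol in the gas phase and +2.3 kcal/mol in the conductor-like model of acetonitrile and so changes by 0.8 kcal/mol. The count for this class covers 381 pairs built from 354 reactions: one reaction energy shifts by 4.3 kcal/mol and a pair's difference by 0.5 kcal/mol (median sizes); in eight pairs out of ten the difference changes by 1.0 kcal/mol at most; 298 pairs can be ranked in the gas phase, and in the conductor-like model of acetonitrile the ranking is unchanged in 280, reversed in none and lost, as too close, in 18; this pair is part of that count. For one more pair from the class, the difference in the conductor-like model of acetonitrile can be put equal to the one in the gas phase, a rule that is off by 1.0 kcal/mol or less eight times out of ten; the lower member stays the lower in 280 of 298 pairs that can be ranked; one reaction energy alone shifts by 4.3 kcal/mol in the median, at least double the 0.5 kcal/mol of a difference; the accuracy of the continuum model is not what these counts test. Carried over unchanged, this pair's difference would be off by 0.8 kcal/mol, within the 1.0 kcal/mol allowed; and the trifluoromethyl member keeps the lower reaction energy from the gas phase to the conductor-like model of acetonitrile.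

How often such an estimate holds was counted on some computed cases of the class; for further cases it may hold less often.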